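`CC(=O)[N-:3][N+:9](C)=[CH2:6].N#CC[C:8]#[CH:4]>>CC(=O)[N:3]1[N:9](C)[CH2:6][C:8](CC#N)=[CH:4]1`

`CC(=O)[N-:3][N+:9](C)=[CH2:6].c1coc([C:8]#[CH:4])c1>>CC(=O)[N:3]1[N:9](C)[CH2:6][C:8](c2ccco2)=[CH:4]1`

Each of the two reactions drawn here, read from left to right, is a 1,3-dipolar cycloaddition of an azomethine imine to an alkyne.

One group is all that separates the two reactions: the one on C8, an alkyne carbon that gains a bond. In the cyanomethyl member that group is a methylene carrying a cyano group. In the 2-furyl member it is a furan ring, joined to C8 through the ring carbon next to the ring oxygen. Each alkyne is terminal, with a hydrogen on C4. The other partner is the same molecule in both reactions: an azomethine imine, a chain of three atoms. C6 is its methylene end, N9 in the middle carries a methyl group and a formal plus charge, and N3 carries an acetyl group and a formal minus charge. In both reactions two bonds form, C6-C8 and N3-C4. C6-N9 drops to a single bond, and C8-C4 drops from a triple to a double bond. Each product is a neutral five-membered ring with two adjacent nitrogens and one carbon-carbon double bond. The ring runs from N3 through N9, C6, C8 and C4 back to N3, and N3 keeps its acetyl group and N9 its methyl group.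

The numbers compared are barriers at B3LYP-D3(BJ)/def2-SVP in the gas phase; each structure is optimised at B3LYP-D3(BJ)/def2-SVP, and the harmonic frequencies are computed on it at the same level; gaps of 1.0 kcal/mol or less are left uncalled; a barrier means, for both members, the height above the separated molecules; the free energies are for 298.15 K, each molecule taken as an ideal gas at 1 atm; two freely moving molecules have become one body at the saddle point, which trades translation and rotation for vibration, and the free energy counts this trade where the electronic energy does not. The cyanomethyl member's barrier stands at 6.1 kcal/mol and the 2-furyl member's at 5.0 kcal/mol in electronic energy; the gap is 1.1 kcal/mol, and the lower barrier is the 2-furyl member's. In free energy the barrier is 19.8 kcal/mol for the cyanomethyl member and 18.6 kcal/mol for the 2-furyl member: the two lie 1.2 kcal/mol apart, and the 2-furyl member has the lower barrier. The barriers move by +13.7 kcal/mol for the cyanomethyl member and by +13.6 kcal/mol for the 2-furyl member between electronic energy and free energy; taken as the 2-furyl member's barrier less the cyanomethyl member's, the gap is -1.1 kcal/mol in electronic energy and -1.2 kcal/mol in free energy, a move of 0.1 kcal/mol. Among 147 counted pairs that 168 reactions of the class form, a single barrier moves by a median of 13.7 kcal/mol, the gap of a pair by a median of 0.6 kcal/mol, signs left aside; eight of ten gaps stay within 1.0 kcal/mol; the order that is called in electronic energy, in 103 pairs, stands in free energy in 92, is turned round in none and is too close to call in 11; the class's count takes in this pair too. If a further pair of this class is in question, carry the gap over from electronic energy to free energy unchanged and allow 1.0 kcal/mol, which covers eight cases of ten; a single barrier is another matter: its median move, 13.7 kcal/mol, is at least twice the gap's, 0.6 kcal/mol; what is counted is what the change of the kind of energy does to a pair's gap, not the error of the harmonic treatment. The gap of this pair moves by 0.1 kcal/mol, which lies within the 1.0 kcal/mol that covers eight cases of ten; and the order stands: the lower barrier is the 2-furyl member's in electronic energy and in free energy.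

How often such an estimate holds was counted on some computed cases of the class; for further cases it may hold less often.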